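Student: How high is the barrier for this loss of carbon dioxide from the mixed anhydride, and what does the saddle point look like?

Let us begin with what the forecaster could see, and what not. It had the drawn structures, the list of bonds that change, and the method and medium of the calculation. It had no energy, no length and no bond order. The reactant is `C=[C:7](C)[C:4](=O)[O:9][CH:5]=O`, and the products are `C=[C:7](C)[CH:5]=O` and `O=[C:4]=[O:9]`. In the reactant, C7 carries a methyl group and a terminal methylene group and is bonded to the carbonyl carbon C4. C4 is bonded to O9, and O9 is bonded to the formyl carbon C5. Setting reactant and products side by side, C7-C5 forms, C4-C7 breaks and C5-O9 breaks. The four reacting atoms C7, C4, O9 and C5 make up a ring of four atoms at the transition state.

From these drawings alone the forecaster reasoned toward a barrier. It reasoned that a four-membered arrangement of this kind should be costly. The forecaster argued that the overlap at C5 between the departing oxygen and the incoming carbon would be poor. It expected the gain from making carbon dioxide to come only when the departing fragment is close to linear. The forecaster thought that the alkene and the methyl group on C7 would spread out some developing character at that carbon, but it thought that this help would not count for much. To the forecaster, the formyl carbon should attract C7, and it reasoned that nothing in the reactant would give a strong polar acceleration. On the geometry, the forecaster assumed that C4-C7 would have to stretch a good deal before carbon dioxide could become linear. It expected the new C7-C5 contact to be the slightly longer of the two carbon-carbon distances. The forecaster judged that bond making and bond breaking would be comparably advanced, so it expected a central transition state.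

The saddle point and the energies are the RGD1 data set's: electronic energies at B3LYP-D3/TZVP in the gas phase, each side as the set optimised it, each molecule on its own. The set assigned the saddle point to this reaction with a trained classifier and reports no path followed from it at a DFT level. Bond orders (Wiberg, IAO basis) and IAO charges are ours, at B3LYP-D3(BJ)/def2-SVP on the set's geometries.

Take the geometry of the four-membered ring before any energy. For the new carbon-carbon bond, the optimised saddle point has a C7-C5 distance of 1.86 Å at the transition state. On that length, the forecast of 2.10 Å for C7-C5 is 0.24 Å longer than the calculated value. The carbon-carbon bond that breaks comes next, and here the structure shows a C4-C7 distance of 1.73 Å. The forecast of 2.05 Å for C4-C7 is 0.32 Å longer than the calculated value. The third side of the ring that changes is the carbon-oxygen bond, with a C5-O9 distance of 1.91 Å.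

Lengths tell only part of what you asked, and the bond orders tell how much of each change has been made in this one picture. On the two carbon-carbon bonds: C7-C5 stands at 47% of its change in bond order, and C4-C7 stands at 39% of its change in bond order. For the carbon-oxygen bond, C5-O9 stands at 68% of its change in bond order. Between the two breaking bonds, at the transition state, C4-C7 is less advanced than C5-O9. The remaining ring bond, which stays in carbon dioxide, has a bond order of 1.42 for C4-O9 at the transition state. Averaging over the ring, the three forming and breaking bonds have made 51% of their change in bond order on average. As to where the saddle point sits: the blind forecast that the transition state would be central holds: the saddle point is central.

Now the energies, which answer the other part of your question. Between the reactant and the two products, the calculation finds a -13.4 kcal/mol reaction energy. For the back reaction there is a 68.2 kcal/mol reverse barrier above the separate products. In the forward direction the saddle point stands for a barrier above the reactant that comes to 54.8 kcal/mol. Regarding this height, the blind forecast of 45.0 kcal/mol for the barrier lies 9.8 kcal/mol under the calculated value.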